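`Fc1cccc([NH2+:5][BH3-:4])c1.C[C:8](C(F)(F)F)=[O:7]>>Fc1cccc([NH:5][BH2:4])c1.C[C@H:8](C(F)(F)F)[OH:7]`

`C1CC([NH2+:5][BH3-:4])C1.C[C:8](C(F)(F)F)=[O:7]>>C1CC([NH:5][BH2:4])C1.C[C@H:8](C(F)(F)F)[OH:7]`

One class holds both reactions shown: taken from left to right as drawn, either one is a transfer of two hydrogens from an amine borane to a carbonyl group.

The single change between the two reactions is the group on N5: the 3-fluorophenyl member has a 3-fluorophenyl group there, the cyclobutyl member a cyclobutyl group. The bond changes are the same in both members, and one account serves for them. The left-hand side holds two molecules. One is the amine borane, in which B4 is bonded to N5. B4 carries H4 and two other hydrogens, and N5 carries H5, one other hydrogen and the varied group; N5 bears a formal positive charge and B4 a formal negative charge. The other is a ketone, with O7 doubly bonded to C8, and with a methyl and a trifluoromethyl group on C8.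

The right-hand side also holds two molecules. H5-O7 and H4-C8 are new bonds, H5-N5 and B4-H4 are lost, and C8-O7 drops to a single bond. The ketone has become an alcohol, and the formal charges on N5 and B4 are gone.

On both sides of each reaction, the varied group is bonded directly to N5, an atom whose bonds change, through one of its ring carbons. The cyclobutyl group is a four-membered carbon ring. The 3-fluorophenyl group is a six-membered carbon ring with fluorine at the third ring position, counted from the point of attachment.

The reaction energies compared are electronic ones, for the gas phase; one definition serves both members: right-hand side less left-hand side, taken between the separate, relaxed molecules of the two sides; structures are not part of the comparison: reactants and products are those optimised at B3LYP-D3(BJ)/def2-SVP for both levels; lower means more negative or less positive, and a lower member is named only where the two differ by more than 1.0 kcal/mol.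

Taken at B3LYP-D3(BJ)/def2-SVP, the reaction energy is -32.1 kcal/mol in the 3-fluorophenyl member's case and -26.4 kcal/mol in the cyclobutyl member's: a difference of 5.7 kcal/mol, and the 3-fluorophenyl member lies lower.

At ωB97M-V/def2-TZVP the reaction energy of the 3-fluorophenyl member is -32.1 kcal/mol and that of the cyclobutyl member -27.2 kcal/mol; the 3-fluorophenyl member's reaction energy is the lower of the two, by 4.9 kcal/mol.

The cyclobutyl member's reaction energy less the 3-fluorophenyl member's equals the energy of an exchange on paper, in which the cyclobutyl member's reaction runs forwards and the 3-fluorophenyl member's backwards.

From B3LYP-D3(BJ)/def2-SVP to ωB97M-V/def2-TZVP, 0.0 kcal/mol is the shift of the 3-fluorophenyl member's reaction energy and -0.8 kcal/mol that of the cyclobutyl member's: the difference goes from +5.7 kcal/mol to +4.9 kcal/mol, a change of 0.8 kcal/mol.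

For 271 pairs from 249 reactions of the class, a pair's difference changes by a median of 0.5 kcal/mol, against 1.7 kcal/mol for a reaction energy alone, both as sizes; in eight pairs out of ten the change is 1.3 kcal/mol or less; ranking is possible at B3LYP-D3(BJ)/def2-SVP for 198 pairs: at ωB97M-V/def2-TZVP the ranking comes out the same in 183, opposite in none, too close to call in 15; this pair was itself counted.

In the case of one more pair from this class, the difference at B3LYP-D3(BJ)/def2-SVP serves as the estimate at ωB97M-V/def2-TZVP, to within 1.3 kcal/mol eight times out of ten; of the 198 ranked pairs the ranking survives in 183; the 0.5 kcal/mol of a difference compares with 1.7 kcal/mol for a reaction energy on its own: at least double; whether either level is right in itself, these counts do not say.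

Held against that rule, this pair's difference changes by 0.8 kcal/mol, within the rule's 1.3 kcal/mol; at B3LYP-D3(BJ)/def2-SVP as at ωB97M-V/def2-TZVP, the lower reaction energy belongs to the 3-fluorophenyl member.

How often such an estimate holds was counted on some computed cases of the class; for further cases it may hold less often.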